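What can be trusted from the drawing alone? Take the groups on the reacting atoms in `Cc1c(Oc2ccccc2OCCn2ccc(=O)[nH]c2=O)cc(N(C)C(=O)[CH:4]=[CH2:9])c2ccc(C#N)cc12.C1CC[CH:2]CC1>>Cc1c(Oc2ccccc2OCCn2ccc(=O)[nH]c2=O)cc(N(C)C(=O)[CH:4][CH2:9][CH:2]2CCCCC2)c2ccc(C#N)cc12`: C9 is a methylene end with two hydrogens, C4 carries one hydrogen and the amide carbonyl, and C2 is a ring carbon of the cyclohexyl radical. The amide nitrogen bears a methyl group and a naphthalene ring, and that ring carries the cyano group. The step is an attack of a carbon radical at the methylene end of an alkene that bears a carbonyl group. One bond forms, C9-C2, and C9-C4 falls to a single bond. In the product, C4 is the radical centre.

What might one infer from the structures alone? The forecaster reasoned that the cyclohexyl radical is nucleophilic and that polar effects should help its attack on C9. The forecaster judged that the aryl group on nitrogen would compete for the nitrogen lone pair and leave the acryloyl unit somewhat more electrophilic. The forecaster argued that counting the barrier from the bound partners would add a cost for dispersion contacts partly lost at the transition state. It reasoned that tightening soft intermolecular modes would add an entropic penalty. The forecaster concluded that a sigma bond replacing a pi bond should make the step exothermic. It pictured a reactant-like transition state with a long forming bond.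

How long is the forming bond at the saddle point? The optimised structure shows C9-C2 of length 2.32 Å in the transition structure. The guess of 2.32 Å for C9-C2 proved right to the printed digit. The new bond comes out with C9-C2 of length 1.56 Å at the path's product end. What of the alkene bond? The computation yields C9-C4 of length 1.33 Å at the start of the path, then a C9-C4 distance of 1.35 Å at the saddle, and a C9-C4 distance of 1.48 Å at the product end of the path.

On what footing can an energy be given at all? The source of both energies and geometries is OrbMol v2, which is a neural network potential. The measure is gas-phase free energy (Grimme's treatment of low modes, 1 atm and 298 K), from the two partners' complex. How high is the step? The climb comes out as a 5.6 kcal/mol barrier. The blind forecast of 8.0 kcal/mol for the barrier lay 2.4 kcal/mol too high. Where does the step end? The calculation closes with a reaction energy of -19.5 kcal/mol from the first minimum to the last. The start is one located arrangement of the partners, in one conformer, which need not be the lowest. The potential approximates ωB97M-V/def2-TZVPD.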